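Looking at `COC[C:6]1=[C:4](Cl)[C:9](=[O:5])[C:3](=[O:10])[O:8]1>>COC[C:6]([C:4](Cl)=[C:9]=[O:5])=[O:8].[C-:3]#[O+:10]`, do O8-C3 and C3-C9 both have to break, and what happens to the other bonds between the labelled atoms?

The step drawn here, read from left to right, is a loss of carbon monoxide from a furan-2,3-dione to an alpha-oxoketene.

Yes: O8-C3 and C3-C9 are the two bonds that break. Every other change is a change of bond order between atoms already bonded to each other.

Start with the reactant, `COC[C:6]1=[C:4](Cl)[C:9](=[O:5])[C:3](=[O:10])[O:8]1`. It is a five-membered ring, and going around it you meet O8, C3, C9, C4 and C6, with C6 joined back to O8. C3 carries O10 as a double-bonded oxygen, and C9 carries O5 in the same way, and these two carbonyl carbons are bonded to each other. C3 is also bonded to the ring oxygen O8. C4 carries the chlorine atom, C6 carries the methoxymethyl group, and C4-C6 is the one carbon-carbon double bond of the ring.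

Now take the two breaking bonds. They cut C3 and its oxygen O10 out of the ring, and these two atoms depart as carbon monoxide, `[C-:3]#[O+:10]`: C3-O10 rises to a triple bond, with a formal negative charge on C3 and a formal positive charge on O10.

What remains is the open chain `COC[C:6](=[O:8])[C:4](Cl)=[C:9]=[O:5]`. O8-C6 rises to a double bond, which makes C6 a ketone carbon bearing O8, the methoxymethyl group and C4. C4-C6 drops to a single bond and C9-C4 rises to a double bond, which gives a ketene: C4 keeps its chlorine atom, and C9 is drawn with double bonds to both C4 and O5.

Barriers from the reactant at its lowest located minimum, in electronic energy, in the gas phase, on geometries optimised at B3LYP-D3(BJ)/def2-SVP.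

28.7 kcal/mol at B3LYP-D3(BJ)/def2-SVP, 25.9 kcal/mol at B3LYP-D3(BJ)/def2-TZVP: this step's barrier moves by -2.8 kcal/mol between the two.

The class's own record, 219 steps computed alike: a median move of -3.4 kcal/mol, eight of ten from -4.3 kcal/mol to -2.9 kcal/mol: this step lies over the upper end of that span.

The barrier at B3LYP-D3(BJ)/def2-SVP with the class's median added came within 0.9 kcal/mol of the barrier at B3LYP-D3(BJ)/def2-TZVP in eight of ten or more of these steps: allow for as much on a next step of the class.

For this step too the sum came within the allowance: 25.3 kcal/mol, 0.6 kcal/mol from its barrier at B3LYP-D3(BJ)/def2-TZVP.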